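Both sides of this step hold one molecule with every bond in place, and one drawing serves for start and finish: `COC(=O)C1=C(C)NC(C)=[C:1](C(=O)OC)C1[c:6]1n2ccsc2[n:9][c:2]1-[c:4]1[cH:3]ccc[c:8]1[O:5]C`.

Behind geometries and energies stands OrbMol v2, a neural network potential.

Take the drawing part by part, beginning with the dihydropyridine, a six-membered ring that carries two methyl groups and two methyl esters. C1 is the ring carbon under one of those esters. The saturated carbon of that ring is bonded to C6, a member of a five-membered imidazole ring fused to a thiazole, with the sulfur out at the far end of the fused pair. C2, the neighbour of C6 in the imidazole, is bonded to C4 of a benzene ring, and C2-C4 is the bond that turns.

What happens here is a rotation about the bond linking two aromatic rings, by way of the flat form.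

Around C2-C4, C8 bears a methoxy group, C3 bears a hydrogen, C6 bears a branched alkyl carbon and N9 is bare. Two further labels matter: O5 is the oxygen on C8, and C1 sits one bond past the branched carbon on C6.

The drawing leaves several things open. Which atoms meet as the rings go by, and how near do they come? How far do the rings turn on the way up? Does the turning bond itself give way, or the angle beside it? What does the top cost, and do the two ends differ in energy?

In the flat form C6 lines up with C3, and N9 with C8. At the top the twist of one ring against the other comes to 2°; it is about 85° at the outset and about 90° at the finish. The dihedral angle C6-C2-C4-C8 is 178° at the top.

Two contacts mark the passage, one on each edge. Where C6 passes C3, the nearest approach is C1···H3 at 2.45 Å. At the top, where N9 meets C8, N9···O5 is down to 2.62 Å.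

Now the frame around the turning bond. C2-C4 keeps the value 1.48 Å from start to end. The angle C2-C4-C8 moves from 120° through 124° at the top to 120°.

The potential was fitted to ωB97M-V with def2-TZVPD.

The energies come next, read along this same path.

Barriers start from the starting form, as gas-phase electronic energy.

From the outset the path demands a climb of 13.1 kcal/mol to the saddle point.

The path was followed from one initial conformer.

End minus start is 0.5 kcal/mol, too little to call one the lower.

Only this passage was computed, not the one that brings C6 past C8.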